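Study notes, for later me. Start at the reactant end: two separate molecules, with no bond between them. The whole step as drawn is `COCc1cccc([C:2]#[N+:4][S-:3])c1.C[CH:7]=[CH2:6]>>COCc1cccc([C:2]2=[N:4][S:3][CH2:6][C@H:7]2C)c1`.

On the left stands the nitrile sulfide `COCc1cccc([C:2]#[N+:4][S-:3])c1`: a benzene ring with a methoxymethyl group on one carbon and, meta to it, the three-atom chain C2, N4, S3. C2 is the carbon joined to the ring. N4 carries the formal plus charge and is drawn with a triple bond to C2. S3 at the tip carries the formal minus charge. The partner is the alkene `[CH2:6]=[CH:7]C`: C7 bears the methyl group and one hydrogen, C6 is the methylene end, and C7-C6 is the double bond.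

Now compare the two sides of the arrow atom by atom. Two bonds form: C2-C7 and S3-C6. C7-C6 drops to a single bond. C2-N4 is drawn triple on the left and double on the right, and N4 stays joined to S3. So the three-atom chain and the two alkene carbons end up in one ring. The drawn product has a five-membered ring. Going round it: C2, N4, S3, C6, C7, and back to C2. The aryl group stays on C2 and the methyl group on C7, which is a stereocentre as drawn. The formal charges of the left side are gone on the right.

As drawn, from left to right, this step is a 1,3-dipolar cycloaddition of a nitrile sulfide to an alkene.

For these notes, barriers are counted from the complex of the two partners; unless something else is named they are given in electronic energy, in the gas phase, at B3LYP-D3(BJ)/def2-SVP. For the bonds, charges are IAO charges and bond orders are Wiberg bond orders in the IAO basis.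

The atoms to watch are C2 and C7 on one side, S3 and C6 on the other. At 1% of the stretch of the path in which the bonds change the electronic energy at B3LYP-D3(BJ)/def2-SVP in the gas phase is 8.0 kcal/mol above the complex of the two partners, with C2-C7 at 2.72 Å (bond order 0.04), S3-C6 at 3.02 Å (0.06).

Where does the transition state lie? The transition state lies at 38% of the stretch of the path in which the bonds change. Judged by how far the bond changes have come, the transition state is early.

And what do C2-C7 and S3-C6 look like there? At 38% of the stretch of the path in which the bonds change the electronic energy at B3LYP-D3(BJ)/def2-SVP in the gas phase is 13.9 kcal/mol above the complex of the two partners, with C2-C7 at 2.27 Å (bond order 0.28), S3-C6 at 2.71 Å (0.27).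

How high is the climb? It comes out as a barrier in electronic energy above the complex of the two partners at B3LYP-D3(BJ)/def2-SVP in the gas phase that comes to 13.9 kcal/mol. Beside it stands a barrier in electronic energy above the complex of the two partners at ωB97M-V/def2-TZVP//B3LYP-D3(BJ)/def2-SVP in the gas phase that comes to 16.3 kcal/mol. The path has a single stage.

Now C2-C7 and S3-C6 once more, on the other side of the transition state. At 75% of the stretch of the path in which the bonds change the electronic energy at B3LYP-D3(BJ)/def2-SVP in the gas phase is 5.1 kcal/mol below the complex of the two partners, with C2-C7 at 1.77 Å (bond order 0.82), S3-C6 at 2.39 Å (0.74). The point at 75% of that stretch is not the path's end: its energy stands 31.0 kcal/mol above the minimum at the product end of the path. The calculation gives a reaction energy of -36.1 kcal/mol in electronic energy between the minima at the two ends of the path at B3LYP-D3(BJ)/def2-SVP in the gas phase. On the same geometries the more reliable ωB97M-V/def2-TZVP gives this step a reaction energy of -46.1 kcal/mol.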